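The forecaster had the drawn structures, the two bonds that change and the conditions of the calculation, and it had none of the calculation's numbers. It saw no barrier, no bond length and no geometry of the transition state. Here is the step as drawn: `[O-][N+](=O)c1cc(ccc1CO)N[C@@H]1CC[N:4](C(C)C)C1.[CH3:5][Br:7]>>CC(C)[N@+:4]1([CH3:5])CC[C@@H](Nc2ccc(CO)c([N+](=O)[O-])c2)C1.[Br-:7]`. As drawn, the step is a halide displacement at carbon by a tertiary amine.

The substrate carries a five-membered ring with one nitrogen in it and an isopropyl group on that nitrogen. A ring carbon bears a secondary amine, and that amine nitrogen is joined to a benzene ring with a nitro group and a hydroxymethyl group. By the labels, N4 is the ring nitrogen and C5 is the carbon of the bromomethane. N4-C5 forms and C5-Br7 breaks. In the product N4 carries a positive charge, and bromide stands apart as an anion.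

The forecaster reasoned that two neutral partners would have to build up a strong separation of charge with nothing around them to stabilise it. The forecaster thought that this would push up the electronic barrier. It thought that the basic ring nitrogen would help. The forecaster judged that a methyl carbon should add only a small cost of approach. The forecaster reasoned that joining two molecules into one would put a free-energy cost on top of the electronic barrier.

For the geometry, the forecaster reasoned that bromine would be a good leaving group but that ion formation would be delayed. It expected the carbon-bromine bond to stretch well beyond its normal length. The forecaster also expected the forming N4-C5 bond to be fairly short at the transition state.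

What the step costs comes next. Both geometries and energies were obtained with a neural network potential, OrbMol v2. Gas-phase free energy (low modes treated after Grimme, 298 K, 1 atm) is meant, measured from the isolated molecules, except where stated. For this step the calculation shows a barrier of 35.9 kcal/mol. The blind guess of 25.0 kcal/mol for the barrier lay 10.9 kcal/mol too low. The path started from a single starting conformer.

Now the shape around C5. The computed structure shows N4-C5-Br7 at 169° in the transition state. GFN2-xTB yielded charges and Wiberg bond orders. The two changing bonds come out with N4-C5 with a bond order of 0.37 at the saddle point and C5-Br7 with a bond order of 0.57.

Take the bond that breaks. The bromomethane shows a C5-Br7 length of 1.94 Å at the start of the path. Beside that stands C5-Br7 measuring 2.46 Å at the saddle point. The forecast of 2.50 Å for C5-Br7 lay 0.04 Å too long.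

Then the bond that forms. The computed structures have an N4-C5 length of 1.50 Å at the path's end, and beside it N4-C5 measuring 1.99 Å at the saddle. The guess of 2.10 Å for N4-C5 ended up 0.11 Å too long. The potential was built to copy ωB97M-V with def2-TZVPD.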